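Take the reaction as drawn: `C=C[N:8]=[N+:6]=[N-:3].C/[CH:1]=[CH:9]/C1CCC1>>C=C[N:8]1[N:6]=[N:3][C@@H:1](C)[C@@H:9]1C1CCC1`. Two bonds have to be made, N8-C9 and N3-C1. Nothing is drawn as broken outright, but C9-C1 drops to a single bond, and N8-N6 drops to a single bond. The atoms N8, N6, N3, C1 and C9 end up in a ring of five. The vinyl group stays on N8, the methyl group on C1 and the cyclobutane ring on C9. As drawn, from left to right, this step is a 1,3-dipolar cycloaddition of an azide to an alkene.

How high is the saddle point between the two ends of this step? Is that height one number, or does it depend on the kind of energy quoted? And from which starting point is it counted?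

Unless something else is named, barriers are counted from the separated molecules and given in electronic energy, in the gas phase, at ωB97M-V/def2-TZVP//B3LYP-D3(BJ)/def2-SVP. On that footing the calculation arrives at a 19.7 kcal/mol barrier in electronic energy above the separated molecules at ωB97M-V/def2-TZVP//B3LYP-D3(BJ)/def2-SVP in the gas phase. That figure leaves out all molecular vibration. Next in line is zero-point energy, and the step carries a 20.7 kcal/mol barrier in electronic energy with zero-point energy above the separated molecules at ωB97M-V/def2-TZVP//B3LYP-D3(BJ)/def2-SVP in the gas phase.

The enthalpy of activation is the heat content of the saddle point minus that of the starting molecules, at constant pressure, with vibration and thermal motion counted in. For this step that comes out as a 20.2 kcal/mol barrier in enthalpy above the separated molecules at ωB97M-V/def2-TZVP//B3LYP-D3(BJ)/def2-SVP in the gas phase. Free energy comes next, and the step now carries a 32.9 kcal/mol barrier in free energy (harmonic, 1 atm) above the separated molecules at ωB97M-V/def2-TZVP//B3LYP-D3(BJ)/def2-SVP in the gas phase.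

Changing the treatment of the low modes brings a 33.8 kcal/mol barrier in free energy (low modes after Grimme, 1 atm) above the separated molecules at ωB97M-V/def2-TZVP//B3LYP-D3(BJ)/def2-SVP in the gas phase. Changing the standard state brings a 31.0 kcal/mol barrier in free energy (harmonic, 1 M) above the separated molecules at ωB97M-V/def2-TZVP//B3LYP-D3(BJ)/def2-SVP in the gas phase. With both changes in place, the step carries a 32.0 kcal/mol barrier in free energy (low modes after Grimme, 1 M) above the separated molecules at ωB97M-V/def2-TZVP//B3LYP-D3(BJ)/def2-SVP in the gas phase.

All of these count from the separated molecules. The two partners can also meet in a complex, and that gives a second place to start. From there the climb comes out as a 23.8 kcal/mol barrier in electronic energy above the complex of the two partners at ωB97M-V/def2-TZVP//B3LYP-D3(BJ)/def2-SVP in the gas phase. The same start in free energy gives a 26.5 kcal/mol barrier in free energy (harmonic, 1 atm) above the complex of the two partners at ωB97M-V/def2-TZVP//B3LYP-D3(BJ)/def2-SVP in the gas phase. Counted from the complex of the two partners the barrier in electronic energy at B3LYP-D3(BJ)/def2-SVP in the gas phase is 5.6 kcal/mol higher than counted from the separated molecules. Keep basis-set superposition in mind: with a double-zeta basis, partners that sit close use each other's basis functions, so the complex and the saddle point both come out a few kcal/mol too low relative to the separated molecules.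

Where does the step lead? It leads to the ring `C=CN1N=N[C@@H](C)[C@@H]1C1CCC1`. The step has a reaction energy that comes to -23.5 kcal/mol in electronic energy between the minima at the two ends of the path at B3LYP-D3(BJ)/def2-SVP in the gas phase. The step also has a reaction energy that comes to -28.0 kcal/mol in electronic energy between the minima at the two ends of the path at ωB97M-V/def2-TZVP//B3LYP-D3(BJ)/def2-SVP in the gas phase.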